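`[H]/N=[C:9]1/CC[C:6](O)([C:8]#N)[O:2]1`

The bonds of this step change within a ring of four reacting atoms at the saddle point, C6, O2, C9 and C8, and the reaction is drawn as `[H]/N=[C:9]1/CC[C:6](O)([C:8]#N)[O:2]1>>[H]/N=[C:9](/CC[C:6](O)=[O:2])[C:8]#N`. A carbon-carbon bond forms, a carbon-carbon bond breaks, a carbon-oxygen bond breaks and a carbon-oxygen single bond becomes a double bond: this step and the other members of its class, steps that start from one molecule, taken from two public data sets and computed anew, share this pattern of bonds. For the class it counts which bonds change and which of them share an atom, nothing else in the molecule; no member has more than 10 non-hydrogen atoms.

The reactant is one neutral molecule built on a five-membered ring: O2, C9, two methylene carbons and C6. C9 lies between the ring oxygen O2 and a methylene carbon, and outside the ring it carries a double bond to a nitrogen that bears one hydrogen. C6 lies between O2 and the other methylene carbon. It bears a hydroxyl group and a cyano group, attached through the cyano carbon C8, and it has no hydrogen of its own. C6 and C9 are therefore the two ring carbons bound to O2, and C8 stands outside the ring. In this step C6-C8 breaks and C9-C8 forms, which places the cyano group on C9. C9-O2 breaks, and the ring opens. C6-O2 rises to a double bond. The product is an open chain in which C6 is the carbon of a carboxylic acid group, and C9 bears the cyano group and the imine nitrogen, with the two methylene carbons between them.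

In this class one molecule passes through the saddle point; level, geometries and harmonic frequencies: B3LYP-D3(BJ)/def2-SVP, gas phase; both barriers count from the minimum at the reactant end of the path. The energy that vibrations keep at absolute zero, the zero-point energy, differs between starting point and saddle point: that difference is added to the electronic barrier. This step's barrier: 60.9 kcal/mol in electronic energy, 57.8 kcal/mol with zero-point energy; the correction is -3.1 kcal/mol. 101 steps counted for the class: a median correction of -3.2 kcal/mol, four in five between -4.4 kcal/mol and -2.2 kcal/mol; this step's correction lies inside that range. With only the electronic barrier of a further step in hand: take off 3.2 kcal/mol, keep 1.2 kcal/mol as margin; at least four of five counted steps lay inside. The rule's answer for this step is 57.7 kcal/mol, the calculated barrier 57.8 kcal/mol; they part by 0.1 kcal/mol: inside the margin.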